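The forecaster could see the two drawn structures, the list of bonds that change, and the setting of the calculation; it could see no energy, no length and no bond order. The starting material is `C=C(/C=C/C)N(C)N`, with labels `C=[C:8](/[CH:5]=[CH:3]/C)[N:4](C)N`. N4 carries a methyl group and an amino group and is bonded to C8, which also bears a terminal methylene group. From C8 the chain runs through C5 to C3, and C3 holds a methyl group. In the product `C=[C:8]1[CH-:5][C@H:3](C)[N@+:4]1(C)N` the new bond N4-C3 forms, so a ring of four atoms closes: N4, C8, C5 and C3. As drawn, N4 then has a formal positive charge and C5 a formal negative one. C5-C3 drops to a single bond.

The forecaster reasoned that the electrons of the former double bond could go only onto C5. It thought that nothing nearby would steady that negative charge well, and it expected the neighbouring methylene group to offer only weak allylic help. The forecaster argued that closing so small a ring should be costly, and that separating charge with no surrounding medium should be costly too. It also held that the lone pair on nitrogen would have to be withdrawn from conjugation with the enamine part ahead of the attack. The forecaster concluded that the product should lie high above the starting material. It inferred that the saddle point should therefore be late, with the forming bond already short, and that the climb should be high.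

The geometry comes next. The calculation gives N4-C3 measuring 1.87 Å at the transition state, against N4-C3 measuring 1.56 Å at the product end of the path. On the course of the reaction, the path runs in one stage. A convention is needed for what follows: bond orders are Wiberg bond orders in the IAO basis and charges are IAO charges, at B3LYP-D3(BJ)/def2-SVP. The calculation gives a bond order of 0.56 for N4-C3 at the transition state, and N4-C3 has made 65% of its change in bond order. The two carbon-carbon bonds of the ring show a bond order of 1.22 for C5-C3 and a bond order of 1.34 for C8-C5. For the charges the calculation finds N4 with a charge of -0.11 e at the reactant end of the path and C3 with a charge of -0.10 e. The saddle point has N4 with a charge of 0.03 e at the transition state and C3 with a charge of 0.06 e.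

The energies have their own convention: barriers are counted from the minimum at the reactant end of the path; unless something else is named they are given in electronic energy, in the gas phase, at ωB97M-V/def2-TZVP//B3LYP-D3(BJ)/def2-SVP. The calculation finds a reaction energy of 49.2 kcal/mol in electronic energy between the minima at the two ends of the path at ωB97M-V/def2-TZVP//B3LYP-D3(BJ)/def2-SVP in the gas phase. For the climb it finds a 62.5 kcal/mol barrier in electronic energy above the minimum at the reactant end of the path at ωB97M-V/def2-TZVP//B3LYP-D3(BJ)/def2-SVP in the gas phase.

The guesses can now be taken one by one. On the forming bond: the blind forecast of 1.90 Å for N4-C3 at the transition state came out 0.03 Å too long, which counts as a hit. On the place of the saddle point along the path: the blind forecast that the transition state would be late holds: the saddle point is late. On the energy: the blind forecast of 52.0 kcal/mol for the barrier in electronic energy above the minimum at the reactant end of the path at ωB97M-V/def2-TZVP//B3LYP-D3(BJ)/def2-SVP in the gas phase came out 10.5 kcal/mol too low.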